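At the sight of the structures, the forecaster thought of what would leave and what would stay behind. The step as drawn is `O=[C:11]1[O:5][C@H:6]2[CH:8]=[CH:2][C@:10]1(C(F)(F)F)[C:9](Br)=[CH:4]2>>O=[C:11]=[O:5].FC(F)(F)[c:10]1[cH:2][cH:8][cH:6][cH:4][c:9]1Br`.

As drawn, from left to right, this step is a retro-Diels-Alder loss of carbon dioxide from the bicyclic adduct of a 2-pyrone and an alkyne.

What do the structures themselves show? A six-membered carbocycle of C10, C2, C8, C6, C4 and C9 is spanned by a bridge of C11 and O5, and C11 also carries a carbonyl oxygen. C10 bears the trifluoromethyl group and C9 bears the bromine. C2-C8 and C9-C4 are the drawn double bonds of the reactant. C10-C11 and C6-O5 must break, so the bridge leaves as carbon dioxide and the carbocycle remains as a benzene ring.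

Where along the path would the transition state lie? The forecaster reasoned that the step would be strongly exothermic since the products would gain both a benzene ring and a very stable carbon dioxide molecule. The forecaster concluded that so large a driving force should keep the transition state from lying late. It expected a central position, with the forming ring system taking over from the stretched bonds.

How far would each breaking bond stretch? The forecaster reasoned that C6-O5 would be the weaker and more polar bond, and that the lone pairs on O5 would assist its cleavage by moving toward the new carbonyl. It expected this bond to stretch the further. The forecaster judged that C10-C11 would stretch less, since it would be a carbon-carbon bond at a quaternary centre. It reasoned that the trifluoromethyl group would give no support to positive or radical character at C10.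

How high would the barrier be? Forming the ring should lower the cost compared with a fragmentation that builds no such ring. The forecaster argued that the trifluoromethyl group would make the quaternary carbon-carbon bond a little harder to break, and that this would partly offset the benefit.

Now the two stretching bonds. In the calculation, the carbon-carbon bond runs from a C10-C11 distance of 1.57 Å at the reactant end of the path to a C10-C11 distance of 1.81 Å at the transition state. The forecast of 2.05 Å for C10-C11 came out 0.24 Å too long.

The optimised structures give the carbon-oxygen bond a C6-O5 distance of 1.46 Å at the reactant end of the path and a C6-O5 distance of 1.90 Å at the transition state. The forecast of 2.20 Å for C6-O5 came out 0.30 Å too long.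

What does the step cost, and what does it release? Unless something else is named, an energy here is an electronic energy at ωB97M-V/def2-TZVP on geometries from B3LYP-D3(BJ)/def2-SVP in the gas phase, and a barrier is counted from the reactant at its lowest located minimum. Over the step as a whole, the calculation has a reaction energy in electronic energy between the separate, relaxed molecules of the two sides at ωB97M-V/def2-TZVP//B3LYP-D3(BJ)/def2-SVP in the gas phase that comes to -47.7 kcal/mol. The way to the transition state has a barrier in electronic energy above the reactant at its lowest located minimum at ωB97M-V/def2-TZVP//B3LYP-D3(BJ)/def2-SVP in the gas phase that comes to 19.5 kcal/mol. The blind forecast of 28.0 kcal/mol for the barrier in electronic energy above the reactant at its lowest located minimum at ωB97M-V/def2-TZVP//B3LYP-D3(BJ)/def2-SVP in the gas phase came out 8.5 kcal/mol too high.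

What remains is the look of the transition state, and for that the bonds must be weighed. The charges are IAO charges and the bond orders are of Wiberg's kind, in the IAO basis, at B3LYP-D3(BJ)/def2-SVP. The two breaking bonds stand as C10-C11 with a bond order of 0.60 at the transition state and C6-O5 with a bond order of 0.46. Along the carbocycle, the calculation has C2-C8 with a bond order of 1.73, C9-C4 with a bond order of 1.67 and C8-C6 with a bond order of 1.15. In the departing fragment one finds O5-C11 with a bond order of 1.42.

How far has each breaking bond come? C10-C11 has made 32% of its change in bond order, and C6-O5 has made 49% of its change in bond order. C6-O5 is further along than C10-C11 at the transition state. On average the two breaking bonds stand at 40% of their change in bond order at the transition state. The pair shows a synchronicity of 0.79 at the transition state. The path has a single stage. The blind forecast that the transition state would be central holds: this is a central transition state.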